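Question: for the rearrangement `CC(=O)O/[CH:4]=[CH:6]/[CH2:9][CH2:7]/[CH:2]=[CH:5]/C>>CC(=O)O[C@@H:4]([C@@H:5](C)[CH:2]=[CH2:7])[CH:6]=[CH2:9]`, how high is the barrier at each of the levels applied to one and the same set of optimised structures?

Answer. Start with what the drawn reactant `CC(=O)O/[CH:4]=[CH:6]/[CH2:9][CH2:7]/[CH:2]=[CH:5]/C` tells us. It is an open chain with two carbon-carbon double bonds, C6-C4 and C5-C2, joined through the two methylene carbons C9 and C7. C4 carries the oxygen of the acetate group, and C5 carries a methyl group. C6 and C2 each bear only a hydrogen besides their neighbours in the chain. The two outer ends of this six-carbon unit, C4 and C5, are therefore the substituted ones, and the bond in the middle of the unit, C7-C9, links two unsubstituted methylene groups.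

In the product `CC(=O)O[C@@H:4]([C@@H:5](C)[CH:2]=[CH2:7])[CH:6]=[CH2:9]` the connectivity has been turned round. C5-C4 forms, so the acetoxy-bearing carbon and the methyl-bearing carbon become direct neighbours and both become stereocentres. C7-C9 breaks. C2-C7 rises to a double bond and so does C9-C6, which gives two terminal vinyl groups. C5-C2 drops to a single bond, as does C6-C4. In the calculation the reacting atoms form a ring of six atoms at the saddle point, and its shape is a boat.

The saddle point and the minima on both sides were optimised at B3LYP-D3(BJ)/def2-SVP in the gas phase; every other level is a single point on those structures. What remains open is this: how high is the barrier at the geometry's own level, and what does each further level give for it and for the reaction energy?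

A convention comes before any energy: energies are given in electronic energy at B3LYP-D3(BJ)/def2-SVP in the gas phase, unless something else is named, and a barrier is counted from the reactant at its lowest located minimum. For the geometry's own level the calculation finds a barrier in electronic energy above the reactant at its lowest located minimum at B3LYP-D3(BJ)/def2-SVP in the gas phase that comes to 40.1 kcal/mol. The energy balance of the step is a reaction energy of 2.7 kcal/mol in electronic energy between the separate, relaxed molecules of the two sides at B3LYP-D3(BJ)/def2-SVP in the gas phase.

Now to the next level on the same structures. The result is a barrier in electronic energy above the reactant at its lowest located minimum at B3LYP/def2-SVP//B3LYP-D3(BJ)/def2-SVP in the gas phase that comes to 45.7 kcal/mol. Alongside it stands a reaction energy of 6.2 kcal/mol in electronic energy between the separate, relaxed molecules of the two sides at B3LYP/def2-SVP//B3LYP-D3(BJ)/def2-SVP in the gas phase. For the barrier, at B3LYP-D3(BJ)/def2-SVP, in electronic energy, the D3(BJ) dispersion term lowers the barrier, counted from the reactant at its lowest located minimum, by 5.6 kcal/mol.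

Now the other functional with the same basis set. This level yields a barrier in electronic energy above the reactant at its lowest located minimum at PBE0-D3(BJ)/def2-SVP//B3LYP-D3(BJ)/def2-SVP in the gas phase that comes to 44.1 kcal/mol. For the comparison, set against B3LYP-D3(BJ)/def2-SVP, PBE0-D3(BJ)/def2-SVP//B3LYP-D3(BJ)/def2-SVP raises the barrier, counted from the reactant at its lowest located minimum, by 3.9 kcal/mol, both in electronic energy in the gas phase. The two sides are separated by a reaction energy of 3.7 kcal/mol in electronic energy between the separate, relaxed molecules of the two sides at PBE0-D3(BJ)/def2-SVP//B3LYP-D3(BJ)/def2-SVP in the gas phase.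

Finally the other basis set under that second functional. Here the computed values are a barrier in electronic energy above the reactant at its lowest located minimum at PBE0-D3(BJ)/def2-TZVP//B3LYP-D3(BJ)/def2-SVP in the gas phase that comes to 43.6 kcal/mol and a reaction energy of 3.5 kcal/mol in electronic energy between the separate, relaxed molecules of the two sides at PBE0-D3(BJ)/def2-TZVP//B3LYP-D3(BJ)/def2-SVP in the gas phase. As for the difference, set against B3LYP-D3(BJ)/def2-SVP, PBE0-D3(BJ)/def2-TZVP//B3LYP-D3(BJ)/def2-SVP raises the barrier, counted from the reactant at its lowest located minimum, by 3.5 kcal/mol, both in electronic energy in the gas phase.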